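Chloroketene, `O=[C:1]=[CH:2]Cl`, carries a chlorine atom and a hydrogen on its end carbon C2, and C2 is joined to the central ketene carbon C1, which also holds a terminal oxygen. The partner, `CC(C(C)C)=[C:7]=[O:3]`, is a disubstituted ketene: its central carbon C7 bears the oxygen O3, and its end carbon, which has no label, bears a methyl group and an isopropyl group. The chlorine therefore stands directly on a reacting atom, whereas the methyl and isopropyl groups sit one atom away from C7.

The reaction as drawn is `O=[C:1]=[CH:2]Cl.CC(C(C)C)=[C:7]=[O:3]>>C/C(C(C)C)=[C:7]1/[C@H:2](Cl)[C:1](=O)[O:3]1`. The end carbon C2 of chloroketene attaches to the central carbon of the partner, and the new bond C2-C7 forms. In the same step, O3 attaches to the central carbon of chloroketene, and the new bond C1-O3 forms. C2-C1 drops to a single bond, and C7-O3 drops to a single bond. Every atom of both molecules is kept.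

The product is `C/C(C(C)C)=[C:7]1/[C@H:2](Cl)[C:1](=O)[O:3]1`. Its ring has four members, three carbons and one oxygen, and it is a cyclic ester. Going round the ring, O3 is joined to C1, C1 to C2, C2 to C7, and C7 back to O3. C1 keeps its terminal oxygen, now the carbonyl oxygen of the ester. C2 is a ring carbon between C1 and C7; it holds the chlorine and the hydrogen and is drawn as a defined stereocentre. C7 keeps its double bond to the unlabelled carbon, which now stands outside the ring and still carries the methyl and isopropyl groups, and the geometry of this double bond is defined as drawn.

This reaction's class has a card, which rests on 30 reactions of our own computing; each is, as drawn, a [2+2] cycloaddition of two ketenes to a 4-alkylidene beta-lactone (the diketene type), and has a path that joins its two ends; all of them pair ketene or a monosubstituted ketene with a disubstituted ketene, come from parent structures in which the group on the end carbon of one ketene and the second group, beside methyl, on the end carbon of the other are varied, and have 11 to 14 non-hydrogen atoms in all. At ωB97M-V/def2-TZVP//B3LYP-D3(BJ)/def2-SVP in the gas phase, all energies are electronic; a barrier counts from the separated molecules. Eight of ten barriers of the card lie between 10.9 kcal/mol and 21.1 kcal/mol; the median is 16.6 kcal/mol. How far such an estimate carries, the members show: left out in turn and given the median of the others, they are missed by 3.7 kcal/mol on the mean; for 33% of them the estimate lies within two kcal/mol. The card's estimate for this reaction, made without it, comes to 16.6 kcal/mol. The calculation gives a barrier of 19.9 kcal/mol. Among the card's barriers this one lies inside the span that holds eight of ten. The estimate is 3.3 kcal/mol too low; this miss is about as large as the card's mean error, 3.7 kcal/mol. At the saddle point, C2-C7 measures 1.65 Å to 2.11 Å in eight of ten of the card's reactions, 1.90 Å by the card's estimate and 2.03 Å in the calculation; C1-O3 measures 2.09 Å to 2.48 Å in eight of ten of the card's reactions, 2.41 Å by the card's estimate and 2.09 Å in the calculation. As judged by how far its bonds have changed, the saddle point is early.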